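Student: If somebody sees only the drawn structures of this step, how close can they come to the barrier and to the geometry of the transition state?

Let me begin with what the forecaster could see, and what not. It had the reactant `C=[CH:5][N:7](N)[CH2:6][N:4](N)N` and the two products, `N[N:7]=[CH2:6]` and `C=[CH:5][N:4](N)N`. It was also told which bonds change, and for which level and medium the answer was wanted. It had no energy, no length and no bond order from any calculation.

The drawing alone already says a good deal. C5 is the vinyl carbon bound to N7. N7 carries an amino group and is bound to the methylene carbon C6. C6 is bound to N4, which carries two amino groups. In the step N4-C5 forms, N7-C5 breaks and C6-N4 breaks, while C6-N7 rises to a double bond. The vinyl group ends up on N4 in one product, and N7 and C6 leave in the other product. The reacting atoms C5, N7, C6 and N4 form a ring of four atoms at the transition state.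

From there the forecaster reasoned as follows. It pictured the step as a shift of the nitrogen group across the unit of C5, N7 and C6, and it thought that such a passage through four centres should be costly. The forecaster argued that the lone pair on N4 would get scant help from the alkene, since C5 was mistakenly thought to be the unhelpful end of it; in fact the donor N7 makes the far carbon the electron-rich end and leaves C5 the more electrophilic one. In the forecaster's view the two amino groups on N4 should make it a poor nucleophile and a middling leaving group. It reasoned that the amino group on N7 would assist the loss of C6-N4 by pushing electrons toward C6. The forecaster assumed that a splitting into ions would be closed without a surrounding medium, so that one awkward passage should remain. The forecaster judged the exchange of bonds to be close to balanced in energy, and it concluded that the transition state should therefore be central. Both partial bonds to N4 were expected to be stretched to a like degree, with the breaking one expected to be somewhat the shorter of the pair.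

Now to the optimised saddle point, beginning with its geometry. The new bond appears as N4-C5 at 1.54 Å at the transition state, and at the end of the path the same bond stands as N4-C5 at 1.39 Å at the product end of the path. The blind forecast of 2.05 Å for N4-C5 at the transition state is 0.51 Å longer than the calculated value. The bond from the methylene carbon to N4 starts with C6-N4 at 1.45 Å at the reactant end of the path, and the saddle point has C6-N4 at 1.51 Å at the transition state. On this second distance, the forecast of 1.95 Å for C6-N4 is 0.44 Å longer than the calculated value. The third bond of the ring was not among the lengths asked for; in the optimised structure N7-C5 at the transition state, 2.08 Å, is longer than C6-N4, 1.51 Å. The motion across the saddle point has a single imaginary frequency of 160i cm-1, and N7-C5 makes up 92% of the stretching of the three forming and breaking bonds in the imaginary mode.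

How far has each bond come? A word on terms: by bond order is meant the Wiberg bond order in the IAO basis, by charge the IAO charge, at B3LYP-D3(BJ)/def2-SVP. Counted this way, N4-C5 has covered 73% of the way to its product bond order at the transition state, and N7-C5 has covered 68% of the way to its product bond order. For the remaining bond, C6-N4 has covered 12% of the way to its product bond order. As to the sequence, along the path N7-C5 changes before C6-N4, and the path runs in two stages through a single transition state, with no minimum between them. Averaged over the ring's bonds, the three forming and breaking bonds have made 51% of their change in bond order on average at the transition state. Regarding the place of the saddle point on the path, the blind forecast that the transition state would be central holds: the transition state is central.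

The charges on the two nitrogen atoms can be followed as well. N7 carries a charge of -0.13 e on N7 at the reactant end of the path and then a charge of -0.41 e on N7 at the transition state. N4 carries a charge of -0.08 e on N4 at the reactant end of the path and then a charge of 0.22 e on N4 at the transition state.

That leaves the energies, and here a convention is needed: what follows is electronic energy at M06-2X/def2-TZVP on geometries from B3LYP-D3(BJ)/def2-SVP in the gas phase wherever nothing else is named, with each barrier counted from the minimum at the reactant end of the path. Between its two ends the step has a 7.4 kcal/mol reaction energy in electronic energy between the minima at the two ends of the path at M06-2X/def2-TZVP//B3LYP-D3(BJ)/def2-SVP in the gas phase. At this level and between these minima, the step lies further uphill than the near balance that the forecaster expected. For the height of the saddle point the computation yields a barrier in electronic energy above the minimum at the reactant end of the path at M06-2X/def2-TZVP//B3LYP-D3(BJ)/def2-SVP in the gas phase that comes to 70.0 kcal/mol. The blind forecast of 48.0 kcal/mol for the barrier in electronic energy above the minimum at the reactant end of the path at M06-2X/def2-TZVP//B3LYP-D3(BJ)/def2-SVP in the gas phase lies 22.0 kcal/mol under the calculated value.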